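`CC(C)/[CH:8]=[S+:2]/[O-:1].c1coc([C:6]#[CH:9])n1>>CC(C)[C@H:8]1[S:2][O:1][C:6](c2ncco2)=[CH:9]1`

`CC(C)/[CH:8]=[S+:2]/[O-:1].C[C:6]#[CH:9]>>CC(C)[C@H:8]1[S:2][O:1][C:6](C)=[CH:9]1`

Each of the two reactions drawn here, read from left to right, is a 1,3-dipolar cycloaddition of a sulfine (a thiocarbonyl oxide) to an alkyne.

The single change between the two structures is the group on C6 of the alkyne: an oxazol-2-yl ring in the oxazol-2-yl member, a methyl group in the methyl member. The oxazol-2-yl ring is a five-membered ring holding one oxygen and one nitrogen, and it is joined to C6 through the carbon that lies between these two ring atoms. Both alkynes are terminal, with a hydrogen on C9 and a triple bond between C9 and C6. The partner in both members is one sulfine: C8 carries an isopropyl group and a hydrogen and is double-bonded to S2, which bears the formal positive charge, while O1 on S2 bears the formal negative charge. In both members, two bonds form, C8-C9 and O1-C6. C8-S2 drops to a single bond, and C9-C6 drops to a double bond. The varied group stands directly on C6, an atom that gains a bond. Each product is a neutral five-membered ring of S2, O1, C6, C9 and C8, with the C9-C6 double bond in the ring, the isopropyl group on C8 and the varied group on C6.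

All barriers here are electronic energies from one level, B3LYP-D3(BJ)/def2-SVP; both media use one set of geometries, optimised in the gas phase; gaps of 1.0 kcal/mol or less are left uncalled; either member's barrier starts from the separated molecules. The barriers in the gas phase are 9.3 kcal/mol for the oxazol-2-yl member and 10.7 kcal/mol for the methyl member, a gap of 1.4 kcal/mol with the oxazol-2-yl member as the lower. The oxazol-2-yl member's barrier stands at 10.0 kcal/mol and the methyl member's at 12.3 kcal/mol in a conductor-like polarizable continuum model of toluene: the oxazol-2-yl member has the lower barrier, by 2.3 kcal/mol. The barriers move by +0.7 kcal/mol for the oxazol-2-yl member and by +1.6 kcal/mol for the methyl member between the gas phase and the conductor-like model of toluene; with its sign, as the methyl member's barrier less the oxazol-2-yl member's, the gap reads +1.4 kcal/mol and then +2.3 kcal/mol: a move of 0.9 kcal/mol. For the 562 pairs counted in this class, which 457 reactions make up, the sizes of the moves have these medians: 1.6 kcal/mol for a barrier, 0.2 kcal/mol for a gap; for eight of ten gaps the move is 0.5 kcal/mol or less; the order that is called in the gas phase, in 276 pairs, stands in the conductor-like model of toluene in 243, is turned round in none and is too close to call in 33; this pair is among those counted. When a further pair of the class is taken up, the gap in the conductor-like model of toluene is estimated as the gap in the gas phase, plus or minus 0.5 kcal/mol in eight cases of ten; a single barrier is another matter: its median move, 1.6 kcal/mol, is at least twice the gap's, 0.2 kcal/mol; these numbers are on the change of medium alone, not on how true the continuum model is. Worked on this pair: a move of 0.9 kcal/mol, beyond the allowance of 0.5 kcal/mol; the order of the two holds, with the oxazol-2-yl member the lower in the gas phase as in the conductor-like model of toluene.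

How often such an estimate holds was counted on some computed cases of the class; for further cases it may hold less often.

The def2-SVP basis is too small for the bonds of oxidised sulfur. With the geometries unchanged, a better level, ωB97M-V/def2-TZVP, gives gas-phase barriers of 20.8 kcal/mol for the oxazol-2-yl member and 20.9 kcal/mol for the methyl member. By those values the two barriers are too close to rank. In toluene, by the same solvent shifts as above, they become 21.5 kcal/mol for the oxazol-2-yl member and 22.5 kcal/mol for the methyl member, so there the two barriers are too close to rank.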